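Two reactions are compared, and the first as drawn is `C[N-:3][N+:6]#[C:8]c1ccccc1.C[C:1]#[CH:9]>>C[n:3]1[n:6][c:8](-c2ccccc2)[cH:9][c:1]1C`. The molecule `C[N-:3][N+:6]#[C:8]c1ccccc1` is common to both: N3 carries a methyl group, C8 carries a phenyl ring, and N6 stands between them. The partner is a terminal alkyne in each case, with a hydrogen on C9. In `[CH:9]#[C:1]C` the group on C1 is methyl, and in `[CH:9]#[C:1]Cl` the group on C1 is chloro. The change sits directly on a reacting atom: C8-C9 and N3-C1 form in the same step, and a ring of five atoms closes through N3, N6, C8, C9 and C1. In the product the group on C1 stands beside the methyl group on N3.

From these structures the forecaster reasoned that the molecule with the two nitrogens would donate electrons from its occupied orbitals into the empty orbital of the alkyne. A group that lowers this empty orbital would then speed the reaction, and a group that raises it would slow it. The forecaster judged that chlorine would lower the empty orbital through its inductive pull. It thought that a methyl group would raise the orbital and make the alkyne a poorer acceptor. The forecaster concluded that the chloro member should have the lower barrier. It also guessed a definite size for the gap between the two barriers.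

The setting, unless another is named: electronic energy, ωB97M-V/def2-TZVP//B3LYP-D3(BJ)/def2-SVP, the gas phase, with a barrier measured from the complex of the two partners. On the order of the two members, the blind forecast that the chloro member would have the lower barrier holds: the barrier in electronic energy above the complex of the two partners at ωB97M-V/def2-TZVP//B3LYP-D3(BJ)/def2-SVP in the gas phase for the methyl member, 13.5 kcal/mol, is higher than that for the chloro member, 10.9 kcal/mol. In the calculation, the barrier in electronic energy above the complex of the two partners at ωB97M-V/def2-TZVP//B3LYP-D3(BJ)/def2-SVP in the gas phase of the chloro member lies 2.6 kcal/mol below that of the methyl member. The blind forecast of 2.0 kcal/mol for the gap by which the chloro member would lie below the other, both barriers taken in electronic energy above the complex of the two partners at ωB97M-V/def2-TZVP//B3LYP-D3(BJ)/def2-SVP in the gas phase, came out 0.6 kcal/mol too small, which counts as a hit.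

The transition states come next. Charges are IAO charges and bond orders are Wiberg bond orders in the IAO basis, at B3LYP-D3(BJ)/def2-SVP. In each member the reacting atoms form a ring of five atoms at the transition state. The transition state is early in both members. The forming bond at the changed atom is N3-C1, and the forming bond at the terminal carbon is C8-C9. Within the chloro member, at the transition state of the chloro member, C8-C9 and N3-C1 are about equally far along. Across the pair, the two members are about the same in the share of its change in bond order that C8-C9 has made, the share of its change in bond order that N3-C1 has made, the charge on C8, the charge on N3 and the charge on C9, all at the transition state.

The atom that bears the change is C1, and its charge is the next thing to look at. The charge on C1 at the transition state of the chloro member, -0.11 e, is more negative than that at the transition state of the methyl member, -0.01 e.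

The step ends at the ring, `Cc1cc(-c2ccccc2)nn1C` for the methyl member and `Cn1nc(-c2ccccc2)cc1Cl` for the chloro member. The reaction energy in electronic energy between the minima at the two ends of the path at ωB97M-V/def2-TZVP//B3LYP-D3(BJ)/def2-SVP in the gas phase for the chloro member, -116.4 kcal/mol, is lower than that for the methyl member, -108.9 kcal/mol.

A second pair of barriers closes the comparison. The methyl member has a barrier for the methyl member of 11.7 kcal/mol in electronic energy above the complex of the two partners at B3LYP-D3(BJ)/def2-SVP in the gas phase. The chloro member has a barrier for the chloro member of 9.0 kcal/mol in electronic energy above the complex of the two partners at B3LYP-D3(BJ)/def2-SVP in the gas phase.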